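`CC[SiH2:6][CH2:5][C:2]#[N:7]`

Two bonds decide this for me: Si6-N7 has to form and Si6-C5 has to break, in `CC[SiH2:6][CH2:5][C:2]#[N:7]>>CC[SiH2:6][N:7]=[C:2]=[CH2:5]`. As drawn, from left to right, this step is a 1,3 shift of silicon from carbon to nitrogen in alpha-silyl nitriles.

I read the left side carefully. Si6 carries an ethyl group, two hydrogens and the methylene carbon C5. C5 is joined to C2. C2 is triple-bonded to N7, and N7 carries nothing else. That is the whole reactant, and I fix it in mind.

Now I read the right side. Si6 still has its ethyl group and its two hydrogens. Its fourth bond now goes to N7. C2 is double-bonded to N7 and double-bonded to C5, and C5 is a bare methylene end.

I line up the two drawings. C5-C2 is drawn single on the left and double on the right. C2-N7 is drawn triple on the left and double on the right. The chain of C5, C2 and N7 stays in one piece, so silicon crosses from one end of that chain to the other. The bonds to the ethyl group and to the two hydrogens are drawn alike on both sides, so I leave them alone.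

That settles what the drawings can tell me. Now I need the terms for the numbers. The level is B3LYP-D3(BJ)/def2-SVP in the gas phase, the energies are given in electronic energy and a barrier is counted from the minimum at the reactant end of the path, unless something else is named. The charges are IAO charges and the bond orders are of Wiberg's kind, in the IAO basis.

Where does the transition state lie? The transition state lies at 39% of the stretch of the path in which the bonds change. Judged by how far the bond changes have come at the transition state, 49% on average (under 40% early, over 60% late), the transition state is central; the per cent of the stretch says where it lies on the way, which is another measure.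

How high is it? The climb comes out as a 55.0 kcal/mol barrier in electronic energy above the minimum at the reactant end of the path at B3LYP-D3(BJ)/def2-SVP in the gas phase. Beside it stands a 51.9 kcal/mol barrier in electronic energy above the minimum at the reactant end of the path at ωB97M-V/def2-TZVP//B3LYP-D3(BJ)/def2-SVP in the gas phase.

I note the shape of the path and move on. The path runs in one stage.

My attention goes to Si6 and its two contacts. What do Si6-N7 and Si6-C5 measure around the middle of the stretch? 51% of the way along the stretch of the path in which the bonds change, the electronic energy at B3LYP-D3(BJ)/def2-SVP in the gas phase lies 49.0 kcal/mol above the minimum at the reactant end of the path; Si6-N7 measures 2.08 Å (bond order 0.45), Si6-C5 measures 2.56 Å (0.11).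

I keep my eye on N7 and C5 around Si6. What do the two contacts measure as the stretch runs out? 99% of the way along that stretch, the energy lies at 14.9 kcal/mol; Si6-N7 measures 1.80 Å (bond order 0.76), Si6-C5 measures 3.41 Å (0.03).

From the point at 99% of that stretch the energy has 7.0 kcal/mol yet to fall to the minimum at the product end of the path. The step has a reaction energy that comes to 7.9 kcal/mol in electronic energy between the minima at the two ends of the path at B3LYP-D3(BJ)/def2-SVP in the gas phase.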